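A: Start with what is drawn. In `[H]/N=N/[C:8](N)=[CH:4]/[NH2:3]` the carbon C8 carries an amino group and the azo group, and it is joined by a double bond to C4. C4 carries the hydrogen H4 and the amino nitrogen N3.
B: And the product?
A: It is `[H]/N=N/[CH:8](N)[C-:4]=[NH2+:3]`. The former H4 now sits on C8, which has four single bonds. C4 is drawn with a negative charge and N3 with a positive one.
B: So two bonds to hydrogen are at stake.
A: Yes. C4-H4 breaks and C8-H4 forms. In the drawing C8-C4 drops to a single bond, and N3-C4 rises to a double bond. The atoms C4, H4 and C8 make a ring of three atoms at the transition state.
B: What would one expect from the structures alone?
A: The forecaster reasoned that the step has to give up a carbon-hydrogen bond and the double bond with its conjugation. It mistakenly thought that donation from N3 to C4 would be the only return, though the step also forms the C8-H4 bond. The forecaster assumed that the reverse shift would need almost no activation, so it expected the barrier to sit close above the product.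
B: And the timing?
A: The forecaster argued that such a climb should push the transition state toward the product. It expected C4-H4 to be largely gone before C8-H4 had come on appreciably. The forecaster pictured a single saddle, and it expected no plateau and no resting place on the way.
B: Then walk the path. On what footing are the energies?
A: For all that comes now, the level is B3LYP-D3(BJ)/def2-SVP in the gas phase and the energies are given in electronic energy, unless something else is named; a barrier is counted from the minimum at the reactant end of the path. For the bonds, the bond orders are of Wiberg's kind, in the IAO basis.
B: Where does H4 stand in the middle of the stretch, between its two carbons?
A: The calculation gives this much: at 50% of the stretch of the path in which the bonds change the electronic energy at B3LYP-D3(BJ)/def2-SVP in the gas phase is 67.6 kcal/mol above the minimum at the reactant end of the path, with C8-H4 at 1.29 Å (bond order 0.51), C4-H4 at 1.43 Å (0.32).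
B: How high is the top itself?
A: The calculation gives a barrier of 67.8 kcal/mol in electronic energy above the minimum at the reactant end of the path at B3LYP-D3(BJ)/def2-SVP in the gas phase. A single-point energy on the same geometries gives a barrier of 63.7 kcal/mol in electronic energy above the minimum at the reactant end of the path at ωB97M-V/def2-TZVP//B3LYP-D3(BJ)/def2-SVP in the gas phase.
B: And the guess on the height?
A: On that, the blind forecast of 58.0 kcal/mol for the barrier in electronic energy above the minimum at the reactant end of the path at B3LYP-D3(BJ)/def2-SVP in the gas phase came out 9.8 kcal/mol too low.
B: Where does the top lie among the bond changes?
A: By the calculation, the transition state comes at 47% of the stretch of the path in which the bonds change. On its position, the blind forecast that the transition state would be late does not hold: judged by how far the bond changes have come, the transition state is central.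
B: Which of the two bonds to H4 moves when?
A: On the sequence, the forecast that C4-H4 would change before C8-H4 along the path has the bond orders leaning its way: in the middle of the stretch they put C4-H4 slightly ahead, though the lead is not enough on every measure for a firm call.
B: Look at the far end next, where H4 has settled on C8. What do the two distances and the energy say there?
A: In the calculation, at 96% of the stretch of the path in which the bonds change the electronic energy at B3LYP-D3(BJ)/def2-SVP in the gas phase is 55.4 kcal/mol above the minimum at the reactant end of the path, with C8-H4 at 1.13 Å (bond order 0.83), C4-H4 at 1.90 Å (0.04). At this level, then, the reverse shift needs more activation than the forecaster assumed.
B: Is there any pause between those two points?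
A: On the shape of the path, the blind forecast that the path would run in one stage holds: along the path the bonds change in one stage.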